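Let us begin with what the forecaster could see, and what not. It saw the structures, the bonds that change, the level and the medium; it saw no number from any calculation, and neither have you so far. Here is the step as drawn: `O=[N+]([O-])[C@H]1C[C@H:8]2[C:9](=O)[O:7][C@@H:6]1[CH:2]=[CH:4]2>>O=[C:9]=[O:7].O=[N+]([O-])[C@H]1C[CH:8]=[CH:4][CH:2]=[CH:6]1`. As drawn, from left to right, this step is a retro-Diels-Alder loss of carbon dioxide from the bicyclic adduct of a 2-pyrone and an alkene.

Read the left side with me. C9 carries the carbonyl oxygen and is bonded to C8 and to O7, and O7 is bonded to C6. C6 and C8 are linked by two further bridges: C2 and C4 with the double bond drawn between them, and a two-carbon stretch that has the nitro group on the carbon bonded to C6. What has to happen? C8-C9 breaks, C6-O7 breaks, and C9 leaves with O7 as carbon dioxide, where O7-C9 rises to a double bond. On the ring, C8-C4 and C2-C6 each rise to a double bond, and C4-C2 drops to a single bond. On the right side, the nitro group stays on a six-membered ring with two double bonds in it.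

What did the forecaster make of this? Take the barrier. The forecaster reasoned from the nitro group on the carbon bonded to C6. Its inductive pull should discourage positive character at C6 as the carbon-oxygen bond lengthens. That should raise the barrier somewhat, and the forecaster concluded that the barrier would sit toward the top of the range it had in mind for this kind of step.

Now the two lengths. The forecaster reasoned that the carbon-oxygen bond was the weaker of the two. O7 should also take on the carbonyl character of the leaving fragment readily, so C6-O7 should be stretched more than C8-C9 at the transition state. The nitro group might pull the two lengthenings somewhat closer, but the forecaster thought the order would stay. And the transition state as a whole? Both bonds would have to stretch substantially before the stability of the products was felt, and the forecaster concluded that the transition state would be central.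

Now open the calculation. It locates a saddle point with a single imaginary frequency of 550i cm-1. Take the carbon-carbon bond: the path carries it from a C8-C9 distance of 1.53 Å at the reactant end of the path to a C8-C9 distance of 1.79 Å at the transition state. The forecast of 2.12 Å for C8-C9 is 0.33 Å longer than the calculated value. And the carbon-oxygen bond? Here the path runs from a C6-O7 distance of 1.44 Å at the reactant end of the path to a C6-O7 distance of 2.16 Å at the transition state. The forecast of 2.30 Å for C6-O7 is 0.14 Å longer than the calculated value and counts as a hit.

For the look of the saddle point you need a measure: by bond order is meant the Wiberg bond order in the IAO basis, by charge the IAO charge, at B3LYP-D3(BJ)/def2-SVP. Among the breaking bonds, the bond order of C8-C9 at the transition state, 0.59, is larger than that of C6-O7, 0.29. The ring around them shows a C8-C4 bond order of 1.27 at the transition state, a C2-C6 bond order of 1.44 and a C4-C2 bond order of 1.44. In the fragment that leaves, the optimised structure has an O7-C9 bond order of 1.49. How far have the breaking bonds come? C8-C9 stands at 37% of its change in bond order, and C6-O7 stands at 69% of its change in bond order. The two breaking bonds have made 53% of their change in bond order on average. The blind forecast that the transition state would be central holds: the transition state is central. As for the course of the step, along the path the bonds change in one stage, and at the transition state, C6-O7 is further along than C8-C9. Turn back to the vibration at the saddle point: of the stretching of the two breaking bonds in the imaginary mode, C8-C9 makes up 64%, and of the stretching of the two breaking bonds in the imaginary mode, C6-O7 makes up 36%.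

Now the energies, and you need their footing. Unless something else is named, an energy here is an electronic energy at ωB97M-V/def2-TZVP on geometries from B3LYP-D3(BJ)/def2-SVP in the gas phase and a barrier is counted from the reactant at its lowest located minimum. What does the step deliver from end to end? The calculation arrives at a reaction energy that comes to -4.3 kcal/mol between the separate, relaxed molecules of the two sides, in electronic energy at ωB97M-V/def2-TZVP//B3LYP-D3(BJ)/def2-SVP in the gas phase. What does a continuum around the molecule do to the climb? The barrier, counted from the reactant at its lowest located minimum, falls by 1.8 kcal/mol on the way from the gas phase into the SMD (solvation model based on density) continuum model of acetonitrile, at B3LYP-D3(BJ)/def2-SVP, in electronic energy. Next, the barrier, counted from the reactant at its lowest located minimum, moves by 0.8 kcal/mol on the way from the gas phase into the SMD (solvation model based on density) continuum model of toluene, at B3LYP-D3(BJ)/def2-SVP, in electronic energy: the two values count as about the same. How high is the climb, then? One set of structures, the saddle point and the minima on both sides as optimised at B3LYP-D3(BJ)/def2-SVP, gives a barrier in electronic energy above the reactant at its lowest located minimum in the gas phase of 32.0 kcal/mol at B3LYP-D3(BJ)/def2-SVP, 30.1 kcal/mol at B3LYP-D3(BJ)/def2-TZVP, 37.2 kcal/mol at PBE0-D3(BJ)/def2-SVP, 36.1 kcal/mol at PBE0-D3(BJ)/def2-TZVP and 39.4 kcal/mol at ωB97M-V/def2-TZVP. The blind forecast of 35.0 kcal/mol for the barrier in electronic energy above the reactant at its lowest located minimum at ωB97M-V/def2-TZVP//B3LYP-D3(BJ)/def2-SVP in the gas phase lies 4.4 kcal/mol under the calculated value.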